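Which bonds have to be made and which broken can be read from the drawing: `C[C:1](/[CH:7]=[N:5]/c1ccc(-c2ccncc2)cc1)=[N+:8]=[N-:2]>>C[c:1]1[cH:7][n:5](-c2ccc(-c3ccncc3)cc2)[n:2][n:8]1`. The step drawn here, read from left to right, is a ring closure of an alpha-diazoimine to a 1,2,3-triazole. One bond has to be made, N5-N2, and none has to be broken. The reactant is one open-chain molecule in which a diazo group and an imine are joined through C7-C1. C1 is the diazo carbon: it bears a methyl group and a chain of two nitrogens, with a double bond from C1 to N8 and a second double bond from N8 to the end atom N2. N8 carries the formal positive charge and N2 the formal negative charge. C7 is the imine carbon: it bears one hydrogen and a double bond to N5. N5 carries the aryl group, a benzene ring substituted in the para position by a pyridine ring, which is attached through the carbon across from the pyridine nitrogen. The new bond N5-N2 closes a five-membered ring of C1, C7, N5, N2 and N8. N5-C7 and C1-N8 drop to single bonds, and C7-C1 rises to a double bond. In the product, which has no formal charges, N5 bears C7, N2 and the aryl group, while N2 and N8 bear no substituent. The two barriers are taken from the minimum at the reactant end of the path; one level serves throughout, B3LYP-D3(BJ)/def2-SVP, for geometries and harmonic frequencies too; free energies are for an ideal gas at 1 atm, 298.15 K; in this class one molecule passes through the saddle point. To the electronic barrier are added the changes in zero-point energy and thermal enthalpy and the entropy term, which is minus the temperature times the change in entropy. A correction of +1.0 kcal/mol leads from this step's barrier of 6.7 kcal/mol in electronic energy to 7.7 kcal/mol in free energy. Taken alone the entropy term amounts to +1.8 kcal/mol; with one molecule, translation is kept and rotation nearly so, and what changes is vibration. Four in five of 38 counted steps of the class show a correction from +0.2 kcal/mol to +1.1 kcal/mol, median +0.8 kcal/mol; this step's correction lies inside that range. A margin of 0.6 kcal/mol around the electronic barrier plus 0.8 kcal/mol took in at least four in five of these steps: keep it for a further step. The rule's answer for this step is 7.5 kcal/mol, the calculated barrier 7.7 kcal/mol; they part by 0.2 kcal/mol: inside the margin.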